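`C[C@@H:1]1[CH:4]=[C:9](c2ccc(F)cc2)[CH2:7][C:2]1=[O:8]`

What do I have? A ring with a ketone in it. I count the ring: C1, C2, C7, C9, C4, five atoms. The carbonyl carbon C2 carries O8 and has C1 and C7 as its neighbours. C1 bears a methyl group and one hydrogen, and it is a stereocentre. C7 is a methylene. C4 and C9 share the ring's double bond, and C9 bears a fluorophenyl group.

The reaction as drawn is `C[C@@H:1]1[CH:4]=[C:9](c2ccc(F)cc2)[CH2:7][C:2]1=[O:8]>>C/[CH:1]=[CH:4]/[C:9](c1ccc(F)cc1)=[CH2:7].[C-:2]#[O+:8]`. I read it bond by bond. C1-C2 and C7-C2 break and C2-O8 rises to a triple bond, so C2 leaves with O8 as carbon monoxide. C1-C4 rises to a double bond. C9-C7 rises to a double bond. C4-C9 drops to a single bond. What remains is a chain of four carbons, C1, C4, C9, C7, with a double bond at each end. The methyl group on C1 is drawn trans to C9 across the new double bond.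

The step drawn here, read from left to right, is a cheletropic loss of carbon monoxide from a cyclic ketone to a diene.

So I have two things to ask. How high is the saddle point of this step? How far does that height differ from one level to another?

I fix the structures now: the saddle point and the minima on both sides were optimised at B3LYP-D3(BJ)/def2-SVP, and every other level is a single point on those geometries. The level is B3LYP-D3(BJ)/def2-SVP in the gas phase and the energies are given in electronic energy, unless something else is named; a barrier is counted from the reactant at its lowest located minimum. My starting number for the step is a 53.1 kcal/mol barrier in electronic energy above the reactant at its lowest located minimum at B3LYP-D3(BJ)/def2-SVP in the gas phase.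

I take the other levels one at a time. The next entry for the step is a 51.8 kcal/mol barrier in electronic energy above the reactant at its lowest located minimum at B3LYP/6-31G(d)//B3LYP-D3(BJ)/def2-SVP in the gas phase. Then I write down a 49.1 kcal/mol barrier in electronic energy above the reactant at its lowest located minimum at B3LYP-D3(BJ)/def2-TZVP//B3LYP-D3(BJ)/def2-SVP in the gas phase. The last one I note is a 52.7 kcal/mol barrier in electronic energy above the reactant at its lowest located minimum at M06-2X/6-311+G(d,p)//B3LYP-D3(BJ)/def2-SVP in the gas phase.

Now the two ends of the step: the ring on one side, the chain and carbon monoxide on the other. I begin with a reaction energy of 30.2 kcal/mol in electronic energy between the separate, relaxed molecules of the two sides at B3LYP-D3(BJ)/def2-SVP in the gas phase. Next comes a reaction energy of 26.0 kcal/mol in electronic energy between the separate, relaxed molecules of the two sides at B3LYP/6-31G(d)//B3LYP-D3(BJ)/def2-SVP in the gas phase. After that I have a reaction energy of 23.4 kcal/mol in electronic energy between the separate, relaxed molecules of the two sides at B3LYP-D3(BJ)/def2-TZVP//B3LYP-D3(BJ)/def2-SVP in the gas phase. I close this list with a reaction energy of 24.1 kcal/mol in electronic energy between the separate, relaxed molecules of the two sides at M06-2X/6-311+G(d,p)//B3LYP-D3(BJ)/def2-SVP in the gas phase.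

Back to the saddle point. How far apart do those barriers stand, level by level? I keep the same order. Set against B3LYP-D3(BJ)/def2-SVP, B3LYP/6-31G(d)//B3LYP-D3(BJ)/def2-SVP lowers the barrier, counted from the reactant at its lowest located minimum, by 1.3 kcal/mol, both in electronic energy in the gas phase. Then, set against B3LYP-D3(BJ)/def2-SVP, B3LYP-D3(BJ)/def2-TZVP//B3LYP-D3(BJ)/def2-SVP lowers the barrier, counted from the reactant at its lowest located minimum, by 4.0 kcal/mol, both in electronic energy in the gas phase. And for the remaining level, set against B3LYP-D3(BJ)/def2-SVP, M06-2X/6-311+G(d,p)//B3LYP-D3(BJ)/def2-SVP moves the barrier, counted from the reactant at its lowest located minimum, by 0.4 kcal/mol, which counts as about the same, both in electronic energy in the gas phase.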